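`F[C:2]1=[C:4](c2ccccc2)[O:3][C:8](=[O:10])[C:1]1=[O:6]>>[O+:10]#[C-:8].F[C:2]([C:4](c1ccccc1)=[O:3])=[C:1]=[O:6]`

`c1ccc([C:4]2=[C:2](C3CCC3)[C:1](=[O:6])[C:8](=[O:10])[O:3]2)cc1>>[O+:10]#[C-:8].c1ccc([C:4](=[O:3])[C:2](C2CCC2)=[C:1]=[O:6])cc1`

One class holds both reactions shown: taken from left to right as drawn, either one is a loss of carbon monoxide from a furan-2,3-dione to an alpha-oxoketene.

The fluoro member and the cyclobutyl member share one five-membered ring, built from C1, C2, C4, O3 and C8, with a phenyl group on C4, the carbonyl oxygen O6 on C1 and the carbonyl oxygen O10 on C8. On the left-hand side of each reaction this ring stands as a single molecule. On the right-hand side stand two molecules: carbon monoxide, made up of C8 and O10, and an open-chain alpha-oxoketene that holds all the other atoms. Two bonds break, the same two in both members: O3-C8 and C8-C1, the two ring bonds at C8. No pair of atoms that is unbonded on the left is bonded on the right. C8-O10, drawn double on the left, is drawn triple on the right. O3-C4 rises to a double bond, and O3 is then a ketone oxygen on C4. C1-C2 rises to a double bond, which completes the ketene unit of C2, C1 and O6. C2-C4 drops to a single bond.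

The one group that is changed stands on C2: a fluorine atom in the fluoro member, a cyclobutyl ring attached through one of its carbons in the cyclobutyl member. It stands on C2 on both sides of the reaction. C2 is a ring atom on the left and the ketene carbon bonded to C4 on the right. The group therefore sits on an atom whose bonds to C1 and C4 change their drawn order, and next to C1, the atom that parts from C8. Neither broken bond touches C2.

The level B3LYP-D3(BJ)/def2-SVP and electronic energy are common to the four reaction energies; a reaction energy is, for both members, the difference between the separate, relaxed molecules of the two sides, left-hand side subtracted from right-hand side; in the solvent model no structure is relaxed again: reactants and products stand as optimised in the gas phase; which member has the lower, that is the more negative, reaction energy is said only for differences above 1.0 kcal/mol.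

In the gas phase, 31.6 kcal/mol is computed as the reaction energy of the fluoro member, 24.0 kcal/mol as that of the cyclobutyl member: a difference of 7.6 kcal/mol, and the cyclobutyl member lies lower.

Taken in a conductor-like polarizable continuum model of toluene, the reaction energy is 32.8 kcal/mol in the fluoro member's case and 24.8 kcal/mol in the cyclobutyl member's; the two differ by 8.0 kcal/mol, with the cyclobutyl member the lower.

On paper, the cyclobutyl member's reaction forwards and the fluoro member's backwards add up to an exchange, whose energy is the cyclobutyl member's reaction energy less the fluoro member's.

The fluoro member's reaction energy shifts by +1.2 kcal/mol between the gas phase and the conductor-like model of toluene; the cyclobutyl member's shifts by +0.8 kcal/mol; with its sign, the difference is -7.6 kcal/mol before and -8.0 kcal/mol after the change, 0.4 kcal/mol apart.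

In this class, where 341 pairs of 235 reactions are counted, a reaction energy shifts by 0.9 kcal/mol in the median, a difference by 0.2 kcal/mol (sizes only); eight in ten differences change by 0.5 kcal/mol at most; ranking is possible in the gas phase for 196 pairs: in the conductor-like model of toluene the ranking comes out the same in 190, opposite in none, too close to call in 6; this pair was itself counted.

Given a further pair from this class, the difference in the conductor-like model of toluene can be put equal to the one in the gas phase, a rule that is off by 0.5 kcal/mol or less eight times out of ten; the lower member stays the lower in 190 of 196 pairs that can be ranked; single reaction energies are shifted at least twice as much, 0.9 kcal/mol against 0.2 kcal/mol in the median; the accuracy of the continuum model is not what these counts test.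

This pair's own difference changes by 0.4 kcal/mol between the two settings, within the rule's 0.5 kcal/mol; in the gas phase as in the conductor-like model of toluene, the lower reaction energy belongs to the cyclobutyl member.

How often such an estimate holds was counted on some computed cases of the class; for further cases it may hold less often.

On the same geometries the more reliable ωB97M-V/def2-TZVP gives gas-phase reaction energies of +23.7 kcal/mol for the fluoro member and +15.9 kcal/mol for the cyclobutyl member.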